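A: Start at the reactant end, with every bond as drawn. The molecule is `C/[CH:2]=[C:1](\N)[NH:3][NH2:6]`. C1 carries an amino group and is double-bonded to C2, which bears a methyl group and one hydrogen. C1 is also bonded to N3, N3 to N6, and N6 holds H6.

B: And the product?

A: It is `[H]/[N:6]=[NH+:3]\[C-:1](N)[CH2:2]C`. The former H6 now stands on C2, N3 bears a formal positive charge and C1 a formal negative one. The whole change is `C/[CH:2]=[C:1](\N)[NH:3][NH2:6]>>[H]/[N:6]=[NH+:3]\[C-:1](N)[CH2:2]C`.

B: Then name the bonds. Which are made and which are lost?

A: C2-H6 forms. N6-H6 breaks. C1-C2 drops to a single bond, and N3-N6 rises to a double bond.

B: The atoms H6, N6, N3, C1 and C2 make a closed loop once H6 touches both ends.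

A: Yes, the reacting atoms form a ring of five atoms at the transition state.

B: Then my questions. Where on the path does the transition state lie? How high is it? And does H6 leave N6 and reach C2 in one motion, or in sequence?

A: Two conventions come in here. On energies, unless something else is named, an energy here is an electronic energy at B3LYP-D3(BJ)/def2-SVP in the gas phase, and a barrier is counted from the minimum at the reactant end of the path. On bonding, by bond order is meant the Wiberg bond order in the IAO basis.

B: Take a point on the reactant side of the stretch. I want to see how H6 stands between its two partners there, and what has been paid.

A: In the calculation, 26% into the stretch of the path in which the bonds change, the electronic energy at B3LYP-D3(BJ)/def2-SVP in the gas phase stands at 21.0 kcal/mol above the minimum at the reactant end of the path; C2-H6 is 1.77 Å long (bond order 0.15), N6-H6 is 1.08 Å long (0.77).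

B: Now the top. Where does it lie?

A: On that, the transition state lies at 47% of the stretch of the path in which the bonds change.

B: And the position judged by the bonds themselves?

A: Judged by how far the bond changes have come, the transition state is central.

B: How high?

A: The saddle point stands as a 36.5 kcal/mol barrier in electronic energy above the minimum at the reactant end of the path at B3LYP-D3(BJ)/def2-SVP in the gas phase. A single-point energy on the same geometry comes out as a 39.1 kcal/mol barrier in electronic energy above the minimum at the reactant end of the path at ωB97M-V/def2-TZVP//B3LYP-D3(BJ)/def2-SVP in the gas phase.

B: Is there any resting place along the way, or a second hump?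

A: The path has a single stage.

B: Then my question on the sequence of the two bonds to H6.

A: The computed bond orders settle it: along the path N6-H6 and C2-H6 change together.

B: Can you pin that to places on the path?

A: For the new bond, C2-H6 is half changed at 44% of the stretch of the path in which the bonds change. For the old one, N6-H6 is half changed at 43% of that stretch.

B: Last, the product end of the stretch. What I want to look at there is H6 again: its distance to C2, what remains of its tie to N6, and where the energy stands.

A: The optimised path has this: 97% into the stretch of the path in which the bonds change, the electronic energy at B3LYP-D3(BJ)/def2-SVP in the gas phase stands at 25.0 kcal/mol above the minimum at the reactant end of the path; C2-H6 is 1.12 Å long (bond order 0.87), N6-H6 is 2.16 Å long (0.07).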